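`[BH3-:1][NH3+:5].COC[C:4](c1ccc(F)cc1)=[O:6]`

Student: What changes in this hydrogen transfer when the group on C4 goes from 4-fluorophenyl to cyclobutyl?

Tutor: Start with what stays the same. In both reactions the partner `[BH3-][NH3+]` meets a ketone with a methoxymethyl arm on C4, and the 4-fluorophenyl member is drawn as `[BH3-:1][NH3+:5].COC[C:4](c1ccc(F)cc1)=[O:6]>>[BH2:1][NH2:5].COC[C@@H:4](c1ccc(F)cc1)[OH:6]`. Both members share the same bond changes: two bonds form, H5-O6 and H1-C4, and two break, H5-N5 and B1-H1.

The one change is the other group on C4: a 4-fluorophenyl ring in `COC[C:4](=[O:6])c1ccc(F)cc1`, a cyclobutyl ring in `COC[C:4](=[O:6])C1CCC1`. It sits directly on an atom that gains a bond, and the carbonyl oxygen O6 is next to that atom. What does the swap do to the barrier? Does it touch the bonds at C4, or those at O6? And where does the step end?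

Take the energy convention from the start: barriers are counted from the separated molecules; unless something else is named they are given in electronic energy, in the gas phase, at ωB97M-V/def2-TZVP//B3LYP-D3(BJ)/def2-SVP. In the calculation, from the 4-fluorophenyl member to the cyclobutyl member the barrier in electronic energy above the separated molecules at ωB97M-V/def2-TZVP//B3LYP-D3(BJ)/def2-SVP in the gas phase goes down by 1.9 kcal/mol, from 6.9 kcal/mol to 5.0 kcal/mol.

Now the transition state of each member. By bond order is meant the Wiberg bond order in the IAO basis, at B3LYP-D3(BJ)/def2-SVP. The group stands on C4. The bond to ask about next is H1-C4, with B1-H1 at the other side of the same hydrogen. The 4-fluorophenyl member shows lengths of 1.36 Å for H5-O6 and 1.41 Å for H1-C4 and 1.15 Å for H5-N5 and 1.36 Å for B1-H1 at the transition state of the 4-fluorophenyl member. The cyclobutyl member shows lengths of 1.32 Å for H5-O6 and 1.41 Å for H1-C4 and 1.17 Å for H5-N5 and 1.36 Å for B1-H1 at the transition state of the cyclobutyl member. Setting the two side by side, the two members are about the same in the H1-C4 distance, the H5-N5 distance, the B1-H1 distance, the mean share of their change in bond order that the four forming and breaking bonds have made and the synchronicity, all at the transition state.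

That leaves the bond at the oxygen: H5-O6 at the transition state of the cyclobutyl member, 1.32 Å, is shorter than that bond at the transition state of the 4-fluorophenyl member, 1.36 Å.

Within each member, how do the bonds stand? For the hydrogen passing from B1 to C4, at the transition state of the 4-fluorophenyl member, B1-H1 and H1-C4 are about equally far along, and at the transition state of the cyclobutyl member, B1-H1 and H1-C4 are about equally far along. For the hydrogen passing from N5 to O6, at the transition state of the 4-fluorophenyl member, H5-O6 and H5-N5 are about equally far along, and H5-O6 and H5-N5 are about equally far along at the transition state of the cyclobutyl member. Across the two hydrogens, at the transition state of the 4-fluorophenyl member, H5-O6 is less advanced than B1-H1, and B1-H1 is further along than H5-N5 at the transition state of the 4-fluorophenyl member. As for the place on the path, the transition state is early in both members.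

At the end of the step, the reaction energy in electronic energy between the separate, relaxed molecules of the two sides at ωB97M-V/def2-TZVP//B3LYP-D3(BJ)/def2-SVP in the gas phase for the cyclobutyl member, -22.4 kcal/mol, is lower than that for the 4-fluorophenyl member, -20.8 kcal/mol.

Finally, there is a second pair of barriers to set beside the first: the barrier in electronic energy above the separated molecules at B3LYP-D3(BJ)/def2-SVP in the gas phase for the 4-fluorophenyl member, 1.5 kcal/mol, is higher than that for the cyclobutyl member, -1.0 kcal/mol.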